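Let us look at the groups on the reacting atoms in `CC(Cl)=[C:2]=[O:3].C[C:7](F)=[C:6]=O>>C/C(Cl)=[C:2]1\[O:3][C:6](=O)[C@:7]1(C)F`. On the left we have two molecules of one shape, each with a carbon doubly bonded to a central carbon, which is doubly bonded in turn to oxygen. In the first molecule, C2 is the central carbon and O3 is its oxygen, and the carbon next to C2 carries a methyl group and a chlorine. In the second, C6 is the central carbon, and its neighbour C7 carries a methyl group and a fluorine.

As drawn, from left to right, this step is a [2+2] cycloaddition of two ketenes to a 4-alkylidene beta-lactone (the diketene type).

Now we read the right-hand side. C7-C2 forms and C6-O3 forms, so two new bonds link the molecules. C7-C6 drops to a single bond, and C2-O3 drops to a single bond. The product holds a four-membered ring, and the carbon with the methyl group and the chlorine stays outside it, doubly bonded to the ring.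

The saddle point and the minima on both sides are optimised at B3LYP-D3(BJ)/def2-SVP, and every other level we use today is a single point on those geometries. So we have three questions on the board. How high is the barrier at each level? What is the reaction energy at each level? And by how much, and in which direction, does each single point differ from the geometry's own level?

Barriers are counted from the separated molecules; unless something else is named they are given in electronic energy, in the gas phase, at B3LYP-D3(BJ)/def2-SVP. We begin with the barrier, where the calculation finds a 10.0 kcal/mol barrier in electronic energy above the separated molecules at B3LYP-D3(BJ)/def2-SVP in the gas phase. Our first single point carries an 8.5 kcal/mol barrier in electronic energy above the separated molecules at B3LYP-D3(BJ)/6-31G(d)//B3LYP-D3(BJ)/def2-SVP in the gas phase. The next one brings a 12.8 kcal/mol barrier in electronic energy above the separated molecules at ωB97X-D/def2-SVP//B3LYP-D3(BJ)/def2-SVP in the gas phase. We write the third beside it on the board: a 14.7 kcal/mol barrier in electronic energy above the separated molecules at ωB97X-D/6-311+G(d,p)//B3LYP-D3(BJ)/def2-SVP in the gas phase. The last single point gives a 12.5 kcal/mol barrier in electronic energy above the separated molecules at ωB97M-V/def2-TZVP//B3LYP-D3(BJ)/def2-SVP in the gas phase.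

Now we take the right-hand column of the board, the reaction energies, in the same order. We start from a -47.8 kcal/mol reaction energy in electronic energy between the separate, relaxed molecules of the two sides at B3LYP-D3(BJ)/def2-SVP in the gas phase. The first single point carries a -48.8 kcal/mol reaction energy in electronic energy between the separate, relaxed molecules of the two sides at B3LYP-D3(BJ)/6-31G(d)//B3LYP-D3(BJ)/def2-SVP in the gas phase. The second brings a -53.1 kcal/mol reaction energy in electronic energy between the separate, relaxed molecules of the two sides at ωB97X-D/def2-SVP//B3LYP-D3(BJ)/def2-SVP in the gas phase. For the third we note a -47.5 kcal/mol reaction energy in electronic energy between the separate, relaxed molecules of the two sides at ωB97X-D/6-311+G(d,p)//B3LYP-D3(BJ)/def2-SVP in the gas phase. The last entry is a -49.1 kcal/mol reaction energy in electronic energy between the separate, relaxed molecules of the two sides at ωB97M-V/def2-TZVP//B3LYP-D3(BJ)/def2-SVP in the gas phase.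

That leaves the third question, and we return to the barrier column, keeping the order of the levels. For our first single point, set against B3LYP-D3(BJ)/def2-SVP, B3LYP-D3(BJ)/6-31G(d)//B3LYP-D3(BJ)/def2-SVP lowers the barrier, counted from the separated molecules, by 1.5 kcal/mol, both in electronic energy in the gas phase. We move to the second, where set against B3LYP-D3(BJ)/def2-SVP, ωB97X-D/def2-SVP//B3LYP-D3(BJ)/def2-SVP raises the barrier, counted from the separated molecules, by 2.8 kcal/mol, both in electronic energy in the gas phase. On the third line, set against B3LYP-D3(BJ)/def2-SVP, ωB97X-D/6-311+G(d,p)//B3LYP-D3(BJ)/def2-SVP raises the barrier, counted from the separated molecules, by 4.7 kcal/mol, both in electronic energy in the gas phase. The bottom line completes the column: set against B3LYP-D3(BJ)/def2-SVP, ωB97M-V/def2-TZVP//B3LYP-D3(BJ)/def2-SVP raises the barrier, counted from the separated molecules, by 2.5 kcal/mol, both in electronic energy in the gas phase.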